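A: On seeing `c1ccccc1O[C@:7](OC(C)(C)C)([O-:3])[NH2+:1][C@H](C(=O)N1[C@@H](c2nc(cn2CC1)-c1ccccc1)C(C)C)[C@H](C)CC.[c:8]1([nH:6]cccc1)=[O:11]>>O(C(C)(C)C)[C@:7]([OH:3])(Oc1ccccc1)[NH:1][C@@H]([C@@H](CC)C)C(N1CCn2cc(-c3ccccc3)nc2[C@H]1C(C)C)=O.[OH:11][c:8]1[n:6]cccc1`, the forecaster pictured the pyridone as a shuttle with two functions, giving one proton and taking another.

B: What kind of step is drawn?

A: The drawing shows a proton relay through 2-pyridone which converts a zwitterionic tetrahedral adduct into the neutral form.

B: What do the structures show?

A: In the reactant N1 bears H1 and a positive charge, and O3 on C7 bears a negative charge. C7 also carries a phenoxy group and a tert-butoxy group. The pyridone has a ring of six atoms, with H6 on its ring nitrogen N6 and O11 on C8. O3-H6 and H1-O11 form, and N1-H1 and N6-H6 break. In the product N1 and O3 are uncharged, and O11 bears the former H1.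

B: What did the forecaster make of the energy?

A: It reasoned that in the gas phase nothing would screen the charge separation across N1 and O3. It expected neutralising that separation to release a great deal of energy. It judged that release to be greater than the cost of moving the pyridone to its hydroxy tautomer. It expected that release to keep the barrier down. It assumed that the heavy atoms would need little reorganisation. The forecaster expected the side chain and the tert-butoxy group to add little.

B: And H1 at the transition state?

A: The forecaster reasoned that O3 would be the strongest base present. It expected O3 to take H6 readily and to leave O11 pyridonate-like and able to pull H1 from N1. It reasoned that the transition state would be early for H1 because the step would be so exothermic. It expected N1-H1 to be stretched beyond a normal ammonium bond. It expected H1-O11 to be the longer of the two.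

B: Which energies count here?

A: The scale is gas-phase electronic energy, from the starting minimum; in that minimum the molecules form one complex. Both energies and geometries were produced by a neural network potential named OrbMol v2.

B: How high is the saddle point?

A: The computation shows a 5.2 kcal/mol barrier. The blind forecast of 3.0 kcal/mol for the barrier proved 2.2 kcal/mol too low. The barrier counts from one arrangement and conformer of the partners, and a lower one is not ruled out.

B: Now the geometry. What happens at H6?

A: The reactant has N6-H6 of length 1.05 Å at the path's start. The saddle point has an N6-H6 separation of 1.35 Å in the transition state and O3-H6 at 1.15 Å in the transition state. The product has an O3-H6 length of 0.99 Å in the path's last minimum.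

B: How do the bonds compare in terms of bond order?

A: The bond orders are Wiberg's, from GFN2-xTB. For H6, the optimised saddle point carries an N6-H6 bond order of 0.36 at the saddle and an O3-H6 bond order of 0.50. For H1, it carries an N1-H1 bond order of 0.63 and an H1-O11 bond order of 0.25. The two carbon-oxygen bonds on the list appear there with a C7-O3 bond order of 1.12 and an O11-C8 bond order of 1.37.

B: What are the lengths around H1, beginning on the nitrogen side?

A: The reactant has N1-H1 of length 1.05 Å at the path's start. The saddle point has N1-H1 measuring 1.13 Å at the saddle point. The guess of 1.19 Å for N1-H1 ended up 0.06 Å too long.

B: And on the oxygen side?

A: The product has H1-O11 of length 0.99 Å in the path's last minimum. The saddle point has H1-O11 of length 1.41 Å at the saddle point. The forecast of 1.35 Å for H1-O11 turned out 0.06 Å too short. The potential was fitted to ωB97M-V with def2-TZVPD. To match DFT on steps of this kind, the energy of the saddle point was lowered by three tenths of a kcal/mol. Zero-point energy is left out of the electronic energies, and a hydrogen moves in this step.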